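The molecule as drawn is an open-chain diol: one hydroxyl group sits on a secondary carbon next to a methyl-bearing methine carbon, the other ends a two-carbon arm on that same methine carbon.

`CC(O)[CH:7](C)C[CH2:2][OH:8]>>CC(O)[C:7]1(C)C[CH2:2]1.[OH2:8]`

On the product side stand a three-membered carbon ring and a water molecule. C7-C2 and O8-H7 form; C7-H7 and C2-O8 break. As for the far side, the product end of the path is one complex in which the product molecules lie side by side.

Reactant end of the path, transition state, product end: in that order, the named atoms' IAO charges, at B3LYP-D3(BJ)/def2-SVP, in e: C7 -0.10, -0.13, 0.01; H7 0.12, 0.24, 0.34; O8 -0.54, -0.76, -0.68; C2 -0.01, -0.04, -0.29.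

O8 is the oxygen of the primary hydroxyl group at the end of the arm, and it leaves in the water molecule. In the calculation, among the named atoms O8 has become more negative by 0.22 e on the way to the transition state, more than any other.

H7 is the hydrogen on the methine carbon, the carbon that also carries the methyl group and the arm. The computed charges show that on the way to the transition state H7 has become more positive by 0.12 e: the largest such shift among the named atoms.

Bond by bond, the Wiberg order (IAO basis, at B3LYP-D3(BJ)/def2-SVP) at the reactant end of the path, the transition state, the product end: C7-C2 0.00, 0.29, 0.96; O8-H7 0.00, 0.32, 0.87; C7-H7 0.93, 0.52, 0.00; C2-O8 0.98, 0.38, 0.00.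

C2 is the methylene carbon that holds the primary hydroxyl group, and C7 is the methine carbon two bonds away along the arm. By the computed orders, at the transition state C2-O8, which breaks, has gone through 61% of its change in bond order, the most among the bonds that form or break, and C7-C2, which forms, through 30%, the least.

O8-H7 and C7-H7 make up 51% and 49% of the stretching of the four forming and breaking bonds in the transition state's imaginary mode (1548i cm-1): the largest shares.

Added up over the changing bonds that end at one atom, the Wiberg orders at the reactant end of the path, at the transition state and at the product end come to: O8 (O8-H7 and C2-O8): 0.98, 0.70, 0.87, lowest at the transition state; H7 (O8-H7 and C7-H7): 0.93, 0.84, 0.87, the same within 0.10 at all three.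

With C7, H7, O8 and C2 joined in a ring of four atoms at the transition state, the calculation finds a barrier of 97.6 kcal/mol in electronic energy above the minimum at the reactant end of the path at ωB97M-V/def2-TZVP//B3LYP-D3(BJ)/def2-SVP in the gas phase.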